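`C[CH:9]([CH3:7])[C@@H:6](C)[OH:8]`

How far is the barrier of this step corrected, and which way?

Start with the ring of six reacting atoms at the saddle point, O8, H8, H7, C7, C9 and C6, in the reaction `C[CH:9]([CH3:7])[C@@H:6](C)[OH:8]>>C[CH:9]=[CH2:7].C[CH:6]=[O:8].[H][H]`. This step is classed by the bonds that change in it: a hydrogen-hydrogen bond forms, a carbon-carbon bond breaks, a carbon-hydrogen bond breaks, a hydrogen-oxygen bond breaks, a carbon-carbon single bond becomes a double bond and a carbon-oxygen single bond becomes a double bond; the other members are steps that start from one molecule, taken from two public data sets and computed anew, that share this pattern. The class takes in which changing bonds share an atom and leaves out all else in a structure; in size the members go up to 8 non-hydrogen atoms.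

The reactant, `C[CH:9]([CH3:7])[C@@H:6](C)[OH:8]`, is a secondary alcohol with a stereocentre at C6. C6 carries O8, a methyl group and one hydrogen, and O8 carries the hydroxyl hydrogen H8. C6 is bonded to C9, a carbon with one hydrogen and two methyl groups. One of those methyl groups has C7 as its carbon, and H7 is one of its three hydrogens. The C9-C6 bond breaks, and the carbon skeleton comes apart into two pieces. The C7-H7 bond breaks, and the O8-H8 bond breaks. C9-C7 rises to a double bond in `[CH2:7]=[CH:9]C`, propene, where C7 now bears two hydrogens. C6-O8 rises to a double bond in `C[CH:6]=[O:8]`, acetaldehyde, where C6 now bears a carbonyl oxygen in place of a hydroxyl group. The H7-H8 bond forms in `[H][H]`, dihydrogen, the third molecule of the step.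

The two barriers are taken from the minimum at the reactant end of the path; one level serves throughout, B3LYP-D3(BJ)/def2-SVP in the gas phase, for geometries and harmonic frequencies too; in this class one molecule passes through the saddle point. Vibrations keep half a quantum each even at absolute zero: the zero-point energy; its change on the way to the saddle point goes into the barrier. A correction of -7.1 kcal/mol leads from this step's barrier of 81.0 kcal/mol in electronic energy to 73.9 kcal/mol with zero-point energy. 41 steps of the class are counted: their median correction is -7.3 kcal/mol, and four of five run from -8.4 kcal/mol to -6.2 kcal/mol; this step's correction lies inside that range. With only the electronic barrier of a further step in hand: take off 7.3 kcal/mol, keep 1.1 kcal/mol as margin; at least four of five counted steps lay inside. Here: 81.0 kcal/mol less 7.3 kcal/mol leaves 73.7 kcal/mol, against 73.9 kcal/mol computed: 0.2 kcal/mol apart, inside the margin. This step's electronic barrier is better taken from ωB97M-V/def2-TZVP, which on the same geometries gives 90.6 kcal/mol.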